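What separates the two ways in which `C/[N:8]=[N+:5](\C)[N-:9]C(C)=O` can add across the triple bond of `[CH:3]#[C:7]CC`?

The bonds change in a ring of five atoms: the chain N9, N5, N8 of `CC(=O)[N-:9]/[N+:5](C)=[N:8]/C` and the two carbons C3 and C7 of `CC[C:7]#[CH:3]`. In the chain, N9 carries the formal negative charge and the acetyl group, N5 carries the formal positive charge and a methyl group, and N8 carries a methyl group and is drawn double-bonded to N5. In the other molecule, C3 bears a hydrogen and C7 bears the ethyl group. Two bonds form on each path, each from an end of the chain to a carbon, and the ends and the carbons can be paired in two ways.

Path 2 is drawn as `CC(=O)[N-:9]/[N+:5](C)=[N:8]/C.CC[C:7]#[CH:3]>>CC[C:7]1=[CH:3][N:9](C(C)=O)[N:5](C)[N:8]1C`: N8-C7 forms and N9-C3 forms, and the product `CCC1=CN(C(C)=O)N(C)N1C` has the acetyl group on the nitrogen next to the ring carbon that bears hydrogen. Path 1 is drawn as `CC(=O)[N-:9]/[N+:5](C)=[N:8]/C.CC[C:7]#[CH:3]>>CC[C:7]1=[CH:3][N:8](C)[N:5](C)[N:9]1C(C)=O`: N8-C3 forms and N9-C7 forms, and the product `CC[C:7]1=[CH:3][N:8](C)[N:5](C)[N:9]1C(C)=O` has the acetyl group on the nitrogen next to the ring carbon that bears the ethyl group. In both products N8-N5 drops to a single bond and C3-C7 drops from a triple to a double bond.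

Bond orders are Wiberg bond orders in the IAO basis and charges are IAO charges, at B3LYP-D3(BJ)/def2-SVP. Three things are open. How far have the new bonds come at each transition state? How high is each barrier? What differs between the two transition states?

Take path 2. N8-C7 has covered 30% of the way to its product bond order at the transition state of path 2, and N9-C3 has covered 30% of the way to its product bond order. Put as a single statement on the pair, at the transition state of path 2, N9-C3 and N8-C7 are about equally far along. Turning to path 1, N8-C3 has covered 34% of the way to its product bond order at the transition state of path 1, and N9-C7 has covered 25% of the way to its product bond order. As for where the saddle points stand on the two paths, the transition state is early in both paths.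

Now the heights of the two barriers. Energies are given in electronic energy at ωB97M-V/def2-TZVP//B3LYP-D3(BJ)/def2-SVP in the gas phase, unless something else is named, and a barrier is counted from the separated molecules. In the calculation, from path 1 to path 2 the barrier in electronic energy above the separated molecules at ωB97M-V/def2-TZVP//B3LYP-D3(BJ)/def2-SVP in the gas phase goes up by 2.1 kcal/mol, from 10.9 kcal/mol to 13.0 kcal/mol. On these numbers, path 1 is favoured over path 2, of the paths computed.

The two saddle points can now be set side by side, beginning with the ends of the chain. The two paths are about the same in the charge on N8 and the charge on N9, all at the transition state. The carbons are the next question: what charge does each carry? Path 2 has C7 with a charge of -0.03 e at the transition state of path 2 and C3 with a charge of -0.23 e. Path 1 has C3 with a charge of -0.23 e at the transition state of path 1 and C7 with a charge of 0.00 e.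

The two products differ in where the acetyl group stands, and their energies come next. The reaction energy in electronic energy between the separate, relaxed molecules of the two sides at ωB97M-V/def2-TZVP//B3LYP-D3(BJ)/def2-SVP in the gas phase on path 1, -64.8 kcal/mol, is lower than that on path 2, -62.3 kcal/mol. A second pair of barriers stands beside the first: the barrier in electronic energy above the separated molecules at B3LYP-D3(BJ)/def2-SVP in the gas phase on path 1, 4.3 kcal/mol, is lower than that on path 2, 7.4 kcal/mol.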